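How high is the barrier of the step below at each level of theory, and how far does each value stand from the one at the level that supplied the geometries?

The step as drawn is `C/[CH:2]=[N+:5](/C)[O-:7].CC(=O)N(C)C[C:6]#[CH:1]>>CC(=O)N(C)C[C:6]1=[CH:1][O:7][N:5](C)[C@@H:2]1C`. On the left, C2 carries a methyl group and a hydrogen and is double-bonded to N5. N5 bears a positive formal charge and a methyl group, and O7 on N5 bears a negative formal charge. In the partner, C1 is the terminal alkyne carbon with its hydrogen, and C6 carries a methylene group leading to an amide nitrogen, which holds a methyl group and an acetyl group. Two bonds must form, C2-C6 and O7-C1. C2-N5 drops to a single bond, and C6-C1 drops from a triple to a double bond. The product holds a five-membered ring of C1, C2, N5, O7 and C6.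

The step drawn here, read from left to right, is a 1,3-dipolar cycloaddition of a nitrone to an alkyne.

At the saddle point the reacting atoms form a ring of five atoms. That saddle point and the minima on both sides were optimised at B3LYP-D3(BJ)/def2-SVP, and every other level is a single point on those structures. What does each level give for the barrier? Unless something else is named, an energy here is an electronic energy at B3LYP-D3(BJ)/def2-SVP in the gas phase and a barrier is counted from the separated molecules.

The geometry's own level gives an 8.4 kcal/mol barrier at B3LYP-D3(BJ)/def2-SVP in the gas phase, in electronic energy, above the separated molecules. A change of basis set brings a 14.0 kcal/mol barrier at B3LYP-D3(BJ)/def2-TZVP//B3LYP-D3(BJ)/def2-SVP in the gas phase, in electronic energy, above the separated molecules. Another functional on the original basis set yields a 7.2 kcal/mol barrier at PBE0-D3(BJ)/def2-SVP//B3LYP-D3(BJ)/def2-SVP in the gas phase, in electronic energy, above the separated molecules. A third functional on that basis set returns a 10.7 kcal/mol barrier at ωB97X-D/def2-SVP//B3LYP-D3(BJ)/def2-SVP in the gas phase, in electronic energy, above the separated molecules. With a further basis set, the calculation arrives at a 14.1 kcal/mol barrier at ωB97X-D/6-311+G(d,p)//B3LYP-D3(BJ)/def2-SVP in the gas phase, in electronic energy, above the separated molecules. The last level in the series has a 15.8 kcal/mol barrier at ωB97X-D/def2-TZVP//B3LYP-D3(BJ)/def2-SVP in the gas phase, in electronic energy, above the separated molecules.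

Now the energy of the whole step, from the two molecules to the ring. The geometry's own level has a reaction energy of -50.9 kcal/mol at B3LYP-D3(BJ)/def2-SVP in the gas phase, in electronic energy, between the separate, relaxed molecules of the two sides. Its companion with the other basis set has a reaction energy of -42.4 kcal/mol at B3LYP-D3(BJ)/def2-TZVP//B3LYP-D3(BJ)/def2-SVP in the gas phase, in electronic energy, between the separate, relaxed molecules of the two sides. The second functional comes out with a reaction energy of -57.8 kcal/mol at PBE0-D3(BJ)/def2-SVP//B3LYP-D3(BJ)/def2-SVP in the gas phase, in electronic energy, between the separate, relaxed molecules of the two sides. The third functional, taken basis set by basis set, has a reaction energy of -55.8 kcal/mol at ωB97X-D/def2-SVP//B3LYP-D3(BJ)/def2-SVP in the gas phase, in electronic energy, between the separate, relaxed molecules of the two sides. Next stands a reaction energy of -48.7 kcal/mol at ωB97X-D/6-311+G(d,p)//B3LYP-D3(BJ)/def2-SVP in the gas phase, in electronic energy, between the separate, relaxed molecules of the two sides. The series closes with a reaction energy of -48.2 kcal/mol at ωB97X-D/def2-TZVP//B3LYP-D3(BJ)/def2-SVP in the gas phase, in electronic energy, between the separate, relaxed molecules of the two sides.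

What remains is the second half of the question, the shift of each barrier, in the same order of levels. For the change of basis set, with B3LYP-D3(BJ)/def2-SVP as the reference, B3LYP-D3(BJ)/def2-TZVP//B3LYP-D3(BJ)/def2-SVP gives a barrier, counted from the separated molecules, that is 5.6 kcal/mol higher, in electronic energy in the gas phase. For the second functional, with B3LYP-D3(BJ)/def2-SVP as the reference, PBE0-D3(BJ)/def2-SVP//B3LYP-D3(BJ)/def2-SVP gives a barrier, counted from the separated molecules, that is 1.2 kcal/mol lower, in electronic energy in the gas phase. For the third functional, with B3LYP-D3(BJ)/def2-SVP as the reference, ωB97X-D/def2-SVP//B3LYP-D3(BJ)/def2-SVP gives a barrier, counted from the separated molecules, that is 2.3 kcal/mol higher, in electronic energy in the gas phase. Its next basis set gives this: with B3LYP-D3(BJ)/def2-SVP as the reference, ωB97X-D/6-311+G(d,p)//B3LYP-D3(BJ)/def2-SVP gives a barrier, counted from the separated molecules, that is 5.7 kcal/mol higher, in electronic energy in the gas phase. At the end of the series, with B3LYP-D3(BJ)/def2-SVP as the reference, ωB97X-D/def2-TZVP//B3LYP-D3(BJ)/def2-SVP gives a barrier, counted from the separated molecules, that is 7.4 kcal/mol higher, in electronic energy in the gas phase.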